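Start with me at the reactant end, where the two molecules still lie side by side and every bond is as drawn. One partner is `C1CC1[C:6]#[N+:9][O-:3]`: a cyclopropyl ring on C6, then N9, then O3, with the formal positive charge on N9 and the negative one on O3. The other is `O=C/[CH:8]=[CH:7]/Cl`: an aldehyde group on C8, a chlorine atom on C7, and a double bond between those two carbons.

What has to happen to reach `O=C[C@@H:8]1[C:6](C2CC2)=[N:9][O:3][C@H:7]1Cl`? Read it off the labels. C6-C8 forms, and O3-C7 forms. With these two links the atoms C6, N9, O3, C7 and C8 make up the ring of five that you see in the product. Inside that ring C6-N9 drops to a double bond, and C8-C7 drops to a single bond. The cyclopropyl ring, the aldehyde group and the chlorine atom keep their places as substituents.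

Now you can put the open questions. Does the path pause anywhere between the two ends? Where along it does the top of the barrier lie, and how high is it? How long are the two new bonds at that top?

Take the question of a pause at once: the path runs in one stage. You therefore have a single summit to find.

You need two conventions for what comes. On the energies, the level is B3LYP-D3(BJ)/def2-SVP in the gas phase and the energies are given in electronic energy, unless something else is named; a barrier is counted from the complex of the two partners. On the bookkeeping of the bonds, the charges are IAO charges and the bond orders are of Wiberg's kind, in the IAO basis.

Where is the summit, then? In the calculation, the transition state comes at 37% of the stretch of the path in which the bonds change, and judged by how far the bond changes have come, the transition state is early.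

Go to that place and look at the two gaps that are to be closed, one between carbon and carbon, the other between oxygen and carbon. There the reacting atoms form a ring of five atoms, and the carbonyl of the aldehyde group is s-trans to the reacting C8-C7 double bond. Keep your eye on both distances and both bond orders: 37% into the stretch of the path in which the bonds change, the electronic energy at B3LYP-D3(BJ)/def2-SVP in the gas phase stands at 14.7 kcal/mol above the complex of the two partners; C6-C8 is 2.17 Å long (bond order 0.29), O3-C7 is 2.20 Å long (0.28).

How high is that as a barrier? The geometry's own level yields a barrier in electronic energy above the complex of the two partners at B3LYP-D3(BJ)/def2-SVP in the gas phase that comes to 14.7 kcal/mol. Energies taken again on the same geometries give a barrier in electronic energy above the complex of the two partners at ωB97M-V/def2-TZVP//B3LYP-D3(BJ)/def2-SVP in the gas phase that comes to 16.5 kcal/mol.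

At what place on the path does each new bond reach the midpoint of its change? For the carbon-carbon link, C6-C8 is half changed at 50% of the stretch of the path in which the bonds change. For the oxygen-carbon link, O3-C7 is half changed at 58% of that stretch.

What is left to inspect? The product end. Look once more at the same two bonds, now as members of the ring that carries the chlorine atom on C7 and the aldehyde group on C8, and read the energy beside them. Close to the end of the path, 97% into the stretch of the path in which the bonds change, the electronic energy at B3LYP-D3(BJ)/def2-SVP in the gas phase stands at 25.4 kcal/mol below the complex of the two partners; C6-C8 is 1.57 Å long (bond order 0.92), O3-C7 is 1.53 Å long (0.89).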